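The forecaster thought first of a ring. The structures behind that thought are these: `F/[CH:5]=[CH:1]/[CH:3]=[CH2:9].COC(OC)[CH:8]=[O:6]>>COC(OC)[C@H:8]1[CH2:9][CH:3]=[CH:1][C@@H:5](F)[O:6]1`. As drawn, from left to right, this step is a hetero-Diels-Alder reaction of a diene with a heterodienophile. Partner A is `[CH2:9]=[CH:3]/[CH:1]=[CH:5]/F`, which bears C1, C3, C5 and C9, and partner B is `COC([CH:8]=[O:6])OC`, which bears O6 and C8. Two bonds form, C9-C8 and C5-O6, and they close a six-membered ring that holds O6 between C5 and C8. The fluorine stays on C5 and the dimethoxymethyl group stays on C8.

Which of the two new bonds should run ahead? The forecaster reasoned that the fluorine would raise the electron density at C9 and lower it at C5. It reasoned that the aldehyde would be electrophilic mainly at C8. The forecaster concluded that C9 and C8 would be the natural pair, and that C5-O6 would trail behind. It guessed a length for each bond at the transition state, and it expected C5-O6 to be clearly the longer.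

How high should the climb be? The forecaster reasoned that an aldehyde and a diene would react slowly without a catalyst. It thought the dimethoxymethyl group would activate the carbonyl only slightly, and it thought the fluorine would do little to ease the barrier. It guessed one figure for the climb.

What should the transition state look like? The forecaster concluded that it would be central, since one forming bond would be shorter and the other longer.

Now the calculation, and first the shape of the path. The saddle point has a single imaginary frequency of 511i cm-1, and along the path the bonds change in one stage.

Where do the new bonds stand at that point? The optimised structure has a C9-C8 distance of 1.98 Å at the transition state. The forecast of 2.05 Å for C9-C8 was 0.07 Å too long, which counts as a hit. The oxygen side of the ring has a C5-O6 distance of 2.15 Å. The forecast of 2.35 Å for C5-O6 was 0.20 Å too long. At the product end of the path the ring stands closed, with a C9-C8 distance of 1.53 Å at the product end of the path and a C5-O6 distance of 1.37 Å.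

What does the step cost? For the energies, unless something else is named, barriers are counted from the separated molecules and given in electronic energy, in the gas phase, at ωB97M-V/def2-TZVP//B3LYP-D3(BJ)/def2-SVP. The electronic distortion energy of partner A at B3LYP-D3(BJ)/def2-SVP in the gas phase, 22.4 kcal/mol, is larger than that of partner B, 15.3 kcal/mol. Against those costs stands an electronic interaction energy of -27.1 kcal/mol between the two distorted partners at the transition state at B3LYP-D3(BJ)/def2-SVP in the gas phase. The finished ring comes with a reaction energy that comes to -37.3 kcal/mol between the separate, relaxed molecules of the two sides, in electronic energy at ωB97M-V/def2-TZVP//B3LYP-D3(BJ)/def2-SVP in the gas phase. Level after level on the same structures (the saddle point and the minima on both sides, from B3LYP-D3(BJ)/def2-SVP), the barrier in electronic energy above the separated molecules in the gas phase reads 10.7 kcal/mol at B3LYP-D3(BJ)/def2-SVP, 16.6 kcal/mol at B3LYP-D3(BJ)/def2-TZVP, 12.5 kcal/mol at M06-2X/6-31G(d), 17.3 kcal/mol at ωB97X-D/6-311+G(d,p) and 17.1 kcal/mol at ωB97M-V/def2-TZVP. The blind forecast of 23.0 kcal/mol for the barrier in electronic energy above the separated molecules at ωB97M-V/def2-TZVP//B3LYP-D3(BJ)/def2-SVP in the gas phase was 5.9 kcal/mol too high.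

In which direction does charge pass between the partners? For this question and the next, the bond orders are of Wiberg's kind, in the IAO basis and the charges are IAO charges, at B3LYP-D3(BJ)/def2-SVP. The gap from the HOMO of partner B to the LUMO of partner A at B3LYP-D3(BJ)/def2-SVP, 5.9 eV, is larger than the gap from the HOMO of partner A to the LUMO of partner B at B3LYP-D3(BJ)/def2-SVP, 5.4 eV. On the charges, partner A has given up 0.26 e of charge at the transition state, and partner B has taken up 0.26 e of charge at the transition state.

How much of each new bond exists at the saddle point? The transition state has a bond order of 0.49 for C9-C8 at the transition state and a bond order of 0.26 for C5-O6. C9-C8 has covered 48% of the way to its product bond order, and C5-O6 has covered 24% of the way to its product bond order. On average the two forming bonds stand at 36% of their change in bond order. The blind forecast that the transition state would be central does not hold: the saddle point is early.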